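`CC(C)(C)[C:6]1=[C:8](c2ccco2)[C:7](=[O:3])[C:5](=[O:4])[O:2]1>>CC(C)(C)[C:6]([C:8](c1ccco1)=[C:7]=[O:3])=[O:2].[C-:5]#[O+:4]`

`CC(C)(C)[C:6]1=[C:8](F)[C:7](=[O:3])[C:5](=[O:4])[O:2]1>>CC(C)(C)[C:6]([C:8](F)=[C:7]=[O:3])=[O:2].[C-:5]#[O+:4]`

The pair shown is made of two reactions of a single class: from left to right as drawn, a loss of carbon monoxide from a furan-2,3-dione to an alpha-oxoketene each time.

Same in both: a five-membered ring on the left-hand side and carbon monoxide on the right-hand side. The ring atoms are O2, C5, C7, C8 and C6. C5 carries O4, C7 carries O3, C6 carries a tert-butyl group, and C8-C6 is the ring double bond. The right-hand side has two molecules: the open-chain alpha-oxoketene, and carbon monoxide built from C5 and O4.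

Two bonds break, O2-C5 and C5-C7, and the ring is gone with them. O2-C6 rises to a double bond, which makes C6 a ketone carbon. C7-C8 rises to a double bond, giving the ketene unit of C8, C7 and O3. C8-C6 drops to a single bond. C5-O4 is drawn double on the left-hand side and triple on the right-hand side.

The one group changed is the one on C8: a furan ring, attached through the carbon next to its oxygen, in the 2-furyl member, and a fluorine atom in the fluoro member. On the left-hand side C8 is the ring carbon between C6 and C7. On the right-hand side it is the chain carbon between the ketone carbon C6 and the ketene carbon C7. On each side, then, the group is on an atom whose bonds change, through C7-C8 and C8-C6. Neither broken bond ends on C8; C7, next to it, is an end of C5-C7.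

The four numbers rest on the structures optimised at B3LYP-D3(BJ)/def2-SVP; neither the kind of energy nor the medium changes: each number is an electronic reaction energy in the gas phase; lower means further towards the negative; at 1.0 kcal/mol or less apart, two reaction energies are too close to call; for both members the reaction energy is taken between the separate, relaxed molecules of the two sides, right-hand side less left-hand side. Taken at B3LYP-D3(BJ)/def2-SVP, the reaction energy is 24.6 kcal/mol in the 2-furyl member's case and 28.6 kcal/mol in the fluoro member's; the two differ by 4.0 kcal/mol, with the 2-furyl member the lower. At B3LYP-D3(BJ)/def2-TZVP the 2-furyl member shows a reaction energy of 17.0 kcal/mol, the fluoro member one of 22.7 kcal/mol: the 2-furyl member is lower in reaction energy by 5.7 kcal/mol. The difference, the fluoro member's reaction energy less the 2-furyl member's, is what a formal exchange would cost or give: the fluoro member's reaction forwards together with the 2-furyl member's backwards. From B3LYP-D3(BJ)/def2-SVP to B3LYP-D3(BJ)/def2-TZVP, -7.6 kcal/mol is the shift of the 2-furyl member's reaction energy and -5.9 kcal/mol that of the fluoro member's; the difference reads +4.0 kcal/mol at B3LYP-D3(BJ)/def2-SVP and +5.7 kcal/mol at B3LYP-D3(BJ)/def2-TZVP and so changes by 1.7 kcal/mol. In this class, where 345 pairs of 238 reactions are counted, the median shift of a reaction energy is 6.5 kcal/mol in size, the median change of a difference 0.3 kcal/mol; eight in ten differences change by 0.7 kcal/mol or less; ranking is possible at B3LYP-D3(BJ)/def2-SVP for 200 pairs: at B3LYP-D3(BJ)/def2-TZVP the ranking comes out the same in 190, opposite in none, too close to call in 10; this pair is part of that count. On a further pair from this class, the difference at B3LYP-D3(BJ)/def2-SVP serves as the estimate at B3LYP-D3(BJ)/def2-TZVP, to within 0.7 kcal/mol eight times out of ten; of the 200 ranked pairs the ranking survives in 190; the 0.3 kcal/mol of a difference compares with 6.5 kcal/mol for a reaction energy on its own: at least double; the accuracy of either level is not what these counts test. This pair's own difference changes by 1.7 kcal/mol between the two settings, outside the rule's 0.7 kcal/mol; the 2-furyl member stays the lower member, at B3LYP-D3(BJ)/def2-SVP and at B3LYP-D3(BJ)/def2-TZVP.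

How often such an estimate holds was counted on some computed cases of the class; for further cases it may hold less often.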